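Notes to self on this step: `c1c(ccc(-c2cnc([c:3]c2)N(C(c2cncnc2)=O)C[CH:7]=[CH2:9])c1)Cl>>[C@@H:7]1([CH2:9])CN(c2[c:3]1cc(cn2)-c1ccc(Cl)cc1)C(c1cncnc1)=O`. Reading the drawing: C3 is the pyridine ring carbon with the open valence, and its ring neighbour carries the amide nitrogen. That nitrogen also bears the pyrimidine carbonyl group and the allyl group. The allyl methylene is joined to C7, the inner alkene carbon, and C9 is the terminal alkene carbon. The chlorophenyl group sits elsewhere on the pyridine ring.

The drawing shows an attack of an aryl radical on an allyl group that closes a five-membered ring. C7-C3 forms and C9-C7 drops to a single bond. In the product the radical centre is C9, a methylene outside the new ring.

What should one expect from these structures? The forecaster reasoned that the aryl radical is highly reactive and that trading a carbon-carbon pi bond for a sigma bond makes the step strongly exothermic. It concluded that the transition state should be early, with a long forming bond. The forecaster pictured the short tether holding C7 close to the radical orbital. The forecaster reasoned that freezing two rotations in the tether would add an entropic penalty, so the free energy barrier should sit a little above the electronic one.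

Now the transition state. The optimised structure has C7-C3 at 2.29 Å at the saddle and a C9-C7 distance of 1.35 Å at the saddle. The forecast of 2.30 Å for C7-C3 turned out 0.01 Å too long. For comparison, the computation yields C9-C7 at 1.33 Å at the start of the path. On the other side of the step stand a C7-C3 distance of 1.51 Å at the path's product end and a C9-C7 distance of 1.48 Å at the path's end.

Next, the energies. Convention first: gas-phase free energy (low modes after Grimme, 1 atm and 298 K) is meant, measured from the path's first minimum. The energies and geometries are those of a neural network potential named OrbMol v2.

This step has a barrier that comes to 2.1 kcal/mol. The blind forecast of 7.5 kcal/mol for the barrier turned out 5.4 kcal/mol too high. To finish the profile, the step has a reaction energy that comes to -34.6 kcal/mol from the first minimum to the last. The barrier comes from a single starting conformer. The potential imitates ωB97M-V in def2-TZVPD.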